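Question: for the loss of `CS[C:4](=[O:3])[SH:8]` from `CS[C:4](=[S:8])[O:3][C@H:9]1[CH2:6]CCCC1=O`, how high is the barrier, and how does the quoted figure depend on the starting point of the count and on the level of theory?

Start from the structures as drawn. C9 is a carbon of a six-membered ring; it carries the oxygen O3 and stands next to the ring ketone. O3 is bonded to C4, which also bears a methylthio group and the doubly bonded sulfur S8. The neighbouring ring carbon C6 is a methylene group, and H6 is one of its hydrogens. In the step, H6-S8 forms. H6-C6 breaks, and C9-O3 breaks. C6-C9 rises to a double bond, O3-C4 rises to a double bond, and C4-S8 drops to a single bond. The reacting atoms form a ring of six atoms at the transition state. The products are `CSC(=O)S` and the enone `O=C1C=CCCC1`.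

The forecaster reasoned that a transfer of hydrogen around such a ring should cost the amount usual for eliminations of this kind. It reasoned that the methylene hydrogen has no acidifying neighbour, so the barrier should not be unusually low. The forecaster expected the new double bond to be conjugated with the ketone, and it thought that this would ease the climb somewhat and stabilise the product. The forecaster judged the exchange of the carbon-sulfur double bond for a carbon-oxygen double bond to be strongly favourable, so it expected an energy release.

Now the energies, with the convention stated once: what follows is electronic energy at ωB97M-V/def2-TZVP on geometries from B3LYP-D3(BJ)/def2-SVP in the gas phase wherever nothing else is named, with each barrier counted from the reactant at its lowest located minimum. The calculation finds a barrier in electronic energy above the reactant at its lowest located minimum at ωB97M-V/def2-TZVP//B3LYP-D3(BJ)/def2-SVP in the gas phase that comes to 44.6 kcal/mol. On this height, the blind forecast of 31.0 kcal/mol for the barrier in electronic energy above the reactant at its lowest located minimum at ωB97M-V/def2-TZVP//B3LYP-D3(BJ)/def2-SVP in the gas phase was 13.6 kcal/mol too low. For the balance between the two sides the computed value is an 8.1 kcal/mol reaction energy in electronic energy between the separate, relaxed molecules of the two sides at ωB97M-V/def2-TZVP//B3LYP-D3(BJ)/def2-SVP in the gas phase. The blind forecast of -9.0 kcal/mol for the reaction energy in electronic energy between the separate, relaxed molecules of the two sides at ωB97M-V/def2-TZVP//B3LYP-D3(BJ)/def2-SVP in the gas phase was 17.1 kcal/mol too low.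

The starting point of the count comes next. Another zero for the same saddle point yields a barrier in electronic energy above the minimum at the reactant end of the path at ωB97M-V/def2-TZVP//B3LYP-D3(BJ)/def2-SVP in the gas phase that comes to 42.8 kcal/mol.

Finally the level of theory: with the saddle point and the minima on both sides kept as optimised at B3LYP-D3(BJ)/def2-SVP, the barrier in electronic energy above the reactant at its lowest located minimum in the gas phase comes to 37.7 kcal/mol at B3LYP-D3(BJ)/def2-SVP, 46.3 kcal/mol at M06-2X/def2-TZVP, 40.8 kcal/mol at PBE0-D3(BJ)/def2-SVP, 42.5 kcal/mol at ωB97X-D/6-311+G(d,p) and 44.6 kcal/mol at ωB97M-V/def2-TZVP. Taking the shifts one by one, set against B3LYP-D3(BJ)/def2-SVP, PBE0-D3(BJ)/def2-SVP//B3LYP-D3(BJ)/def2-SVP raises the barrier, counted from the reactant at its lowest located minimum, by 3.1 kcal/mol, both in electronic energy in the gas phase. Next, set against B3LYP-D3(BJ)/def2-SVP, ωB97X-D/6-311+G(d,p)//B3LYP-D3(BJ)/def2-SVP raises the barrier, counted from the reactant at its lowest located minimum, by 4.8 kcal/mol, both in electronic energy in the gas phase. And set against B3LYP-D3(BJ)/def2-SVP, M06-2X/def2-TZVP//B3LYP-D3(BJ)/def2-SVP raises the barrier, counted from the reactant at its lowest located minimum, by 8.6 kcal/mol, both in electronic energy in the gas phase.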